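The bonds to be made in `C[N-:1][N+:9]#[C:3]c1ccc(F)cc1.N#C[C:5]#[CH:7]>>C[n:1]1[n:9][c:3](-c2ccc(F)cc2)[c:5](C#N)[cH:7]1` are C3-C5 and N1-C7, and no pair of atoms bonded on the left side is parted on the right. The step drawn here, read from left to right, is a 1,3-dipolar cycloaddition of a nitrile imine to an alkyne. The nitrile imine `C[N-:1][N+:9]#[C:3]c1ccc(F)cc1` reacts through its chain of N1, N9 and C3. N1 carries a methyl group and a formal negative charge, N9 carries a formal positive charge and stands between N1 and C3, and C3 carries a benzene ring. That ring has a fluorine atom para to the ring carbon bonded to C3. The alkyne `[CH:7]#[C:5]C#N` reacts through the two carbons of its terminal triple bond: C5 carries a cyano group, and C7 carries one hydrogen atom. The product `C[n:1]1[cH:7][c:5](C#N)[c:3](-c2ccc(F)cc2)[n:9]1` is a single neutral molecule built on a five-membered ring of two adjacent nitrogen atoms and three carbon atoms. Each of the new bonds closes one side of that ring. C3-C5 forms between the carbon bearing the fluorinated benzene ring and the carbon bearing the cyano group, and these two groups stand on neighbouring ring atoms in the product. N1-C7 forms between the nitrogen bearing the methyl group and the carbon bearing hydrogen. C3-N9 and C5-C7 are each drawn as a triple bond on the left side, and each is a ring bond on the right side. Each reaction energy is taken between the separate, relaxed molecules of the two sides; the energies are electronic, in the gas phase; the geometries come from B3LYP-D3(BJ)/def2-SVP and stay the same at both levels. From B3LYP-D3(BJ)/def2-SVP to B3LYP-D3(BJ)/def2-TZVP this step's reaction energy goes from -115.8 kcal/mol to -108.3 kcal/mol, a shift of +7.5 kcal/mol. Within the class, over 384 counted steps, the shift has a median of +8.7 kcal/mol, eight of ten from +7.9 kcal/mol to +10.2 kcal/mol; this step, one of those counted, lies under that span. For a further step in this class, add 8.7 kcal/mol to its reaction energy at B3LYP-D3(BJ)/def2-SVP to estimate the one at B3LYP-D3(BJ)/def2-TZVP, give or take 1.5 kcal/mol (how far that span reaches from its median); such a margin covers the move from one level to the other and says nothing of the error left at the second. Applied to this step, the rule turns -115.8 kcal/mol into -107.1 kcal/mol (plus 8.7 kcal/mol); the value computed at B3LYP-D3(BJ)/def2-TZVP is -108.3 kcal/mol; the difference, 1.2 kcal/mol, is inside the margin; a step beyond the span's end nearer the median can still lie inside the margin, which is the span's longer side.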